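Notes on the pyrone step, for later use. Start at the reactant end of the path: two separate molecules, every bond as drawn on the left of the arrow. The reaction as drawn: `COC(=O)[c:1]1c(=O)o[cH:7][cH:5][cH:8]1.COC(=O)[CH:6]=[CH2:2]>>COC(=O)[C@@:1]12C(=O)O[C@@H:7]([CH:5]=[CH:8]1)[C@H:6](C(=O)OC)[CH2:2]2`. As drawn, from left to right, this step is a Diels-Alder reaction of a 2-pyrone with an alkene.

The ring of the left-hand molecule has six atoms, one of them an oxygen, with a ring carbonyl next to that oxygen. Walk round it by the labels. C1 carries the ester group and sits beside the ring carbonyl carbon. From C1 the ring runs on to C8, then C5, then C7, and C7 is bonded to the ring oxygen. Written with alternating bonds, C1-C8 and C5-C7 are the double bonds, and C8-C5 is the single bond between them. The other molecule is small: C6 bears an ester group, C2 is the methylene end, and C2-C6 is the double bond.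

Now the right side of the arrow. Two bonds form, C1-C2 and C7-C6. The methylene end C2 goes to the ester-bearing C1, and the ester-bearing C6 goes to C7, the carbon on the ring oxygen. C1 ends with four carbon neighbours: the ester carbon, the ring carbonyl carbon, C8 and C2. As drawn there, C8-C5 is double, while C1-C8, C5-C7 and C2-C6 are single. The new carbon ring runs C1, C8, C5, C7, C6, C2 and back to C1, and the carbonyl and the oxygen remain as a bridge from C1 to C7.

Two conventions for these notes. By bond order is meant the Wiberg bond order in the IAO basis, by charge the IAO charge. Barriers are counted from the complex of the two partners; unless something else is named they are given in electronic energy, in the gas phase, at B3LYP-D3(BJ)/def2-SVP.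

Take C1-C2 and C7-C6 along the way. 5% into the stretch of the path in which the bonds change, the electronic energy at B3LYP-D3(BJ)/def2-SVP in the gas phase stands at 9.6 kcal/mol above the complex of the two partners; C1-C2 is 2.60 Å long (bond order 0.07), C7-C6 is 2.66 Å long (0.05).

Where does the transition state lie? The transition state comes at 49% of the stretch of the path in which the bonds change.

How high is it? The climb comes out as a 21.5 kcal/mol barrier in electronic energy above the complex of the two partners at B3LYP-D3(BJ)/def2-SVP in the gas phase. Beside it stands a 23.5 kcal/mol barrier in electronic energy above the complex of the two partners at ωB97M-V/def2-TZVP//B3LYP-D3(BJ)/def2-SVP in the gas phase.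

Do C1-C2 and C7-C6 change together or one after the other? Along the path C1-C2 and C7-C6 change together.

Which of the two has come further at the transition state? C1-C2 and C7-C6 are about equally far along at the transition state.

How far have the two forming bonds come there? The two forming bonds have made 41% of their change in bond order at the transition state, on average: by that measure (under 40% early, over 60% late) it is central; where it lies on the way, in per cent of the stretch, is another measure.

Now look at C1-C2 and C7-C6 at that point. 49% into the stretch of the path in which the bonds change, the electronic energy at B3LYP-D3(BJ)/def2-SVP in the gas phase stands at 21.5 kcal/mol above the complex of the two partners; C1-C2 is 2.17 Å long (bond order 0.41), C7-C6 is 2.19 Å long (0.38). The point at 49% of that stretch is not the path's end: its energy stands 37.2 kcal/mol above the minimum at the product end of the path. The calculation gives a reaction energy of -15.7 kcal/mol in electronic energy between the minima at the two ends of the path at B3LYP-D3(BJ)/def2-SVP in the gas phase. For steps of this kind the more reliable ωB97M-V/def2-TZVP puts the reaction energy about 7 kcal/mol lower than B3LYP-D3(BJ)/def2-SVP does, which would make it about -23 kcal/mol for this step.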